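Two starting structures open the case: `O=[N:9][NH:12][CH2:10][CH2:2]O` in the first reaction and `C1N=NN[CH:11]1[OH:3]` in the second reaction. The former is an open chain of six heavy atoms, and the latter is a ring that bears a hydroxyl group. Read along the chain from the left, the drawing shows an oxygen doubly bonded to N9, and the two make up a nitroso group. N9 is bonded to N12, an amine nitrogen that carries one hydrogen. N12 is bonded to the methylene carbon C10, C10 to the methylene carbon C2, and C2 carries a hydroxyl group at the end of the chain. Counting off the drawing gives six bonds to hydrogen: two on C10, two on C2, one on N12 and one on the hydroxyl oxygen. The chain holds no ring, and no atom bears a formal charge.

The ring of the other starting structure has five atoms: C11, a methylene carbon, two nitrogens joined by a double bond, and a third nitrogen that carries one hydrogen and is bonded to C11. Three nitrogens stand in a row, flanked by the two ring carbons. C11 bears H11 and a hydroxyl group made up of O3 and H3. The count of bonds to hydrogen on this drawing comes to five: two on the methylene carbon, one on the ring nitrogen, C11-H11 and O3-H3. Here too no atom bears a formal charge.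

From the open chain come `O=[N:9][CH2:2]O` and `[NH:12]=[CH2:10]`; the first reaction as a whole is `O=[N:9][NH:12][CH2:10][CH2:2]O>>O=[N:9][CH2:2]O.[NH:12]=[CH2:10]`. Four bonds change on the way across the arrow. N12-N9 breaks, and the nitroso group comes off the amine nitrogen. C2-C10 breaks, and the carbon chain divides between its two methylene carbons. C2-N9 forms, and the nitroso group now stands on C2. C10-N12 rises to a double bond. In the transition state the reacting atoms form a ring of four atoms: N9, N12, C10 and C2. What stands on the right of the arrow is new in two ways. C2 now carries both the nitroso group and the hydroxyl group, on a single carbon with its two hydrogens. C10 and N12 have left as a small imine, a molecule of two heavy atoms. The nitrogen-oxygen double bond of the nitroso group is drawn on both sides, and each hydrogen stays on the atom that carried it at the start, which leaves all six bonds to hydrogen in place.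

The ring gives `C1N=NN[C:11]1=[O:3]` and `[H][H]`; the second reaction as a whole is `C1N=NN[CH:11]1[OH:3]>>C1N=NN[C:11]1=[O:3].[H][H]`. Here the changes sit around C11. C11-H11 breaks, and O3-H3 breaks. H3-H11 forms, and the two hydrogens leave as a hydrogen molecule. C11-O3 rises to a double bond, which turns the hydroxyl-bearing carbon into a carbonyl carbon beside the ring nitrogen. In the transition state the reacting atoms again form a ring of four atoms, here C11, H11, H3 and O3. The five-membered ring comes through intact: the nitrogen-nitrogen double bond, the methylene carbon and the ring nitrogen with its hydrogen all stand on the right as they stood on the left. Of the five bonds to hydrogen at the start, three remain on the ring, and the hydrogen molecule holds a new one.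

Read side by side, the two drawings share one count: in each, two bonds break, one new bond forms and one bond rises to a double bond. Each right-hand side also holds a new double bond from carbon to a heteroatom, the imine in one case and the carbonyl group in the other. In the chain the bonds that break join heavy atoms, one carbon to carbon and one nitrogen to nitrogen, and no ring stands at either end of the arrow. In the ring both bonds that break run to hydrogen, and the heavy-atom ring stands at both ends. The chain has two oxygens and two nitrogens, the ring one oxygen and three nitrogens, and each has two carbons.

Set side by side, in the second reaction a hydrogen is among the atoms whose bonds form or break, in the first reaction none is; both start from one molecule and end as more than one; the two are paired because their electronic barriers lie within 5.0 kcal/mol, their heavy atoms within three, they share no molecule and are not of one class. The level is ωB97M-V/def2-TZVP on geometries from B3LYP-D3(BJ)/def2-SVP in the gas phase throughout; each barrier is counted from the minimum at the reactant end of the path. Zero-point and thermal terms come from a frequency calculation at B3LYP-D3(BJ)/def2-SVP, at 298.15 K.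

The first reaction's barrier in kcal/mol: electronic energy 82.2; with zero-point energy 78.7; enthalpy 78.9; free energy (harmonic, 1 atm) 78.7; free energy (low modes after Grimme, 1 M) 78.5.

The second reaction's barrier in kcal/mol: electronic energy 82.8; with zero-point energy 75.7; enthalpy 75.7; free energy (harmonic, 1 atm) 75.8; free energy (low modes after Grimme, 1 M) 75.8.

Each drawing has a single molecule on the left of the arrow. From 1 atm to 1 M neither free-energy barrier moves: in each reaction one species becomes one saddle point. Apart from the standard state, the last step moves the first reaction's barrier by about -0.1 and the second's by about 0.0 kcal/mol: the low modes' treatment after Grimme.

The two barriers, within 1.0 kcal/mol of each other in electronic energy, lie 2.7 kcal/mol apart in free energy (low modes after Grimme, 1 M), the first reaction's the higher. Zero-point energy changes the first reaction's barrier less the second's by +3.6, the step to enthalpy by +0.2, the step to free energy by -0.3 and the last step by -0.2 kcal/mol: +3.3 kcal/mol in all, from -0.6 kcal/mol in electronic energy to +2.7 kcal/mol in free energy (low modes after Grimme, 1 M); a plus raises the first reaction's barrier against the second's. Of the four steps zero-point energy moves the gap most; in 81 of every 100 pairs of this kind (a hydrogen at the changing bonds in one reaction alone; both from one molecule to more than one) drawn as this one is, computed alike, in which one step leads at all, the same step leads. Zero-point energy shifts the second reaction's barrier by -7.1 and the first reaction's by -3.5 kcal/mol; 3.6 kcal/mol lies between the two steps, and the lower one is the second reaction's.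

In the second reaction C11-H11 joins the ring carbon to H11, and O3-H3 sits in the hydroxyl group on that same carbon. Above 2,500 cm-1 the first reaction has six modes in the reactant and six at the saddle point, the second five and three; in both the first count equals the number of bonds to hydrogen atoms; in the second reaction two bonds to hydrogen break, C11-H11 and O3-H3, and two such modes are missing at the saddle point; in the first reaction none breaks and none is missing. For the chain that comes apart and the ring that gives off a hydrogen molecule, of the two zero-point steps the modes above 2,500 cm-1 give +0.2 in the first reaction and -9.8 kcal/mol in the second, 10.0 kcal/mol apart, the lower in the second reaction; all other modes together give -3.7 in the first and +2.7 kcal/mol in the second. In the pair of chain and ring, as in 82 of 100 pairs of this kind, the reaction with a hydrogen among the atoms whose bonds form or break has the lower zero-point step; this share is counted over all pairs of the kind, and asks only which zero-point step is the lower. The modes above 2,500 cm-1 are the stretches of the bonds to hydrogen; in the second reaction the two bonds to hydrogen that break have no such stretch at the saddle point, and these stretches' zero-point energy comes off the barrier; all other modes together take back 6.4 kcal/mol of the 10.0 kcal/mol that the modes above 2,500 cm-1 put between the two zero-point steps.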